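At the reactant end of the path stand two molecules, drawn with labels on the reacting atoms: `C[C:5](C#N)=[N+:7]=[N-:8].COC[N:6]=[CH2:9]>>COC[N:6]1[N:8]=[N:7][C@@:5](C)(C#N)[CH2:9]1`.

One of them is the diazo compound `C[C:5](C#N)=[N+:7]=[N-:8]`. Its carbon C5 carries a methyl group and a cyano group and is joined by a double bond to N7, the nitrogen with the positive formal charge. N7 is joined in turn by a double bond to the terminal nitrogen N8, which has the negative formal charge. The other molecule is the imine `[CH2:9]=[N:6]COC`. Its nitrogen N6 carries a methoxymethyl group and is joined by a double bond to C9, a methylene carbon. As drawn, from left to right, this step is a 1,3-dipolar cycloaddition of a diazo compound to an imine.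

What must change can be read from the drawn product `COC[N:6]1[CH2:9][C@:5](C)(C#N)[N:7]=[N:8]1`. Two bonds form, C5-C9 and N8-N6. They close a ring of five atoms, which runs from N6 through N8, N7, C5 and C9 back to N6. C5-N7 drops to a single bond, and C9-N6 drops to a single bond as well. N7-N8 is drawn as a double bond on both sides of the arrow. N6 keeps its methoxymethyl group, and C5 keeps its methyl and cyano groups. The product carries no formal charges.

The path now needs numbers. From here on, the level is B3LYP-D3(BJ)/def2-SVP in the gas phase, the energies are given in electronic energy and a barrier is counted from the complex of the two partners, unless something else is named. For the bonds, the charges are IAO charges and the bond orders are of Wiberg's kind, in the IAO basis.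

What distances separate C5 from C9 and N8 from N6 on the way up? The point at 26% of the stretch of the path in which the bonds change has an electronic energy at B3LYP-D3(BJ)/def2-SVP in the gas phase of 18.1 kcal/mol above the complex of the two partners, with 2.27 Å for C5-C9 (bond order 0.23), 2.29 Å for N8-N6 (0.17).

Where does the transition state lie? The transition state lies at 39% of the stretch of the path in which the bonds change.

How high does the energy stand there? The calculation gives a barrier of 20.4 kcal/mol at B3LYP-D3(BJ)/def2-SVP in the gas phase, in electronic energy, above the complex of the two partners. Beside it stands a barrier of 21.1 kcal/mol at ωB97M-V/def2-TZVP//B3LYP-D3(BJ)/def2-SVP in the gas phase, in electronic energy, above the complex of the two partners.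

How far have the two forming bonds come on their way at that point? Early or late is judged here by the bond orders: on average the two forming bonds have come 36% of their way at the transition state (early under 40%, late over 60%), which makes it early; the place on the way, in per cent of the stretch, is a second measure. The path runs in one stage.

What do C5-C9 and N8-N6 show at the close of the stretch in which the bonds change? The point at 100% of the stretch of the path in which the bonds change has an electronic energy at B3LYP-D3(BJ)/def2-SVP in the gas phase of 11.9 kcal/mol below the complex of the two partners, with 1.55 Å for C5-C9 (bond order 0.96), 1.43 Å for N8-N6 (1.04). From the point at 100% of that stretch the energy has 7.0 kcal/mol yet to fall to the minimum at the product end of the path. The step as drawn has a reaction energy of -18.9 kcal/mol at B3LYP-D3(BJ)/def2-SVP in the gas phase, in electronic energy, between the minima at the two ends of the path.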